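How do I read this step from its structures, and how far does its barrier depend on the kind of calculation behind it?

Begin with the drawing and the groups around its ring: `COC(=O)[C:6]1=[C:1](Oc2ccccc2)[O:3][C:2](=[O:4])[C:7]1=[O:8]>>COC(=O)[C:6]([C:1](Oc1ccccc1)=[O:3])=[C:7]=[O:8].[C-:2]#[O+:4]`. The left side is one molecule with one five-membered ring, made of C1, O3, C2, C7 and C6. C6 carries a methyl ester group, and C1 carries a phenoxy group through its oxygen. A double bond joins these two carbons. Next to C6 stands C7, a ketone carbon bearing O8. Next to C7 stands C2, a carbonyl carbon bearing O4 and tied to the ring oxygen O3. The right side holds two molecules, `COC(=O)C(=C=O)C(=O)Oc1ccccc1` and `[C-]#[O+]`.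

As drawn, from left to right, this step is a loss of carbon monoxide from a furan-2,3-dione to an alpha-oxoketene.

Now trace the atoms. C2 leaves the ring with O4, and both of its ring bonds go: O3-C2 breaks and C2-C7 breaks. No new bond forms between atoms that were apart in the reactant. C2 and O4 stand alone as carbon monoxide, where C2-O4 rises to a triple bond. O3 stays on C1, and O3-C1 rises to a double bond. C1 keeps its phenoxy group and is now the carbonyl carbon of a phenyl ester. C6-C1 drops to a single bond, and C7-C6 rises to a double bond. C7 keeps O8 and has C6 and O8 as its two neighbours, and these three atoms make up the ketene unit. C6 still carries the methyl ester group and now bears the phenyl ester as well.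

Both barriers are electronic energies in the gas phase, counted from the reactant at its lowest located minimum, on geometries from B3LYP-D3(BJ)/def2-SVP. From B3LYP-D3(BJ)/def2-SVP to B3LYP-D3(BJ)/def2-TZVP this step's barrier goes from 19.6 kcal/mol to 17.4 kcal/mol: by -2.2 kcal/mol. The class's own record, 219 steps computed alike: a median move of -3.4 kcal/mol, eight of ten from -4.3 kcal/mol to -2.9 kcal/mol: this step lies over the upper end of that span. In eight of ten or more of these steps the class's median, added to the barrier at B3LYP-D3(BJ)/def2-SVP, gave the barrier at B3LYP-D3(BJ)/def2-TZVP to within 0.9 kcal/mol: on a next step of the class computed alike allow for that much. Held against this step: the sum, 16.2 kcal/mol, lies 1.2 kcal/mol from the barrier at B3LYP-D3(BJ)/def2-TZVP, 17.4 kcal/mol: outside the allowance.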